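`[CH:4]#[N+:9][CH2-:7].COC[C:1]#[CH:8]`

What does putting a methyl group on C4 in place of hydrogen do to this cycloaddition?

Start with the drawing of the hydrogen member: `[CH:4]#[N+:9][CH2-:7].COC[C:1]#[CH:8]>>COC[C:1]1=[CH:8][CH:4]=[N:9][CH2:7]1`. Here C4 bears a hydrogen and is bonded to N9, which is bonded to the methylene end C7. The other reactant, `[CH:8]#[C:1]COC`, has a hydrogen on C8 and a methoxymethyl group on C1. Two bonds must form, C4-C8 and C7-C1. The product, `COC[C:1]1=[CH:8][CH:4]=[N:9][CH2:7]1`, has a five-membered ring. In the methyl member the reactant with C4 is `[CH2-:7][N+:9]#[C:4]C`, and the methyl group stands on C4 itself, an atom that gains a bond. The product there is `COC[C:1]1=[CH:8][C:4](C)=[N:9][CH2:7]1`. The methoxymethyl group on C1 stays as it was.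

From these structures one would expect the methyl group to push electron density into the C4-N9-C7 unit, and that push alone should favour the methyl member. The forecaster reasoned that two opposing effects should outweigh the push. The bending needed at C4 was expected to be more costly with a methyl group than with a hydrogen. One would also expect a repulsion between that methyl group and the hydrogen on C8 as C4-C8 forms. The forecaster concluded that the hydrogen member would have the lower barrier. It guessed the size of the gap too.

Energies are given in electronic energy at ωB97M-V/def2-TZVP//B3LYP-D3(BJ)/def2-SVP in the gas phase and a barrier is counted from the separated molecules, unless something else is named. On the order of the two barriers, the blind forecast that the hydrogen member would have the lower barrier does not hold: the barrier in electronic energy above the separated molecules at ωB97M-V/def2-TZVP//B3LYP-D3(BJ)/def2-SVP in the gas phase for the hydrogen member, 7.8 kcal/mol, is higher than that for the methyl member, 6.6 kcal/mol. The blind forecast of 1.5 kcal/mol for the gap by which the hydrogen member would lie below the other, both barriers taken in electronic energy above the separated molecules at ωB97M-V/def2-TZVP//B3LYP-D3(BJ)/def2-SVP in the gas phase, came out 2.7 kcal/mol too large. Computed side by side, the barrier in electronic energy above the separated molecules at ωB97M-V/def2-TZVP//B3LYP-D3(BJ)/def2-SVP in the gas phase of the methyl member lies 1.2 kcal/mol below that of the hydrogen member. Alongside it, the barrier in electronic energy above the separated molecules at B3LYP-D3(BJ)/def2-SVP in the gas phase for the methyl member, 3.9 kcal/mol, is lower than that for the hydrogen member, 5.4 kcal/mol.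

Now the transition states, one bond at a time. The bond at the changed atom is C4-C8, and its partner is C7-C1. In the calculation the hydrogen member shows lengths of 2.41 Å for C4-C8 and 2.51 Å for C7-C1 at the transition state of the hydrogen member, and the methyl member shows lengths of 2.43 Å for C4-C8 and 2.58 Å for C7-C1 at the transition state of the methyl member. Bond orders are Wiberg bond orders in the IAO basis, at B3LYP-D3(BJ)/def2-SVP. The two members are about the same in the C4-C8 distance, the mean share of their change in bond order that the two forming bonds have made and the synchronicity, all at the transition state. Each member's own pair of bonds comes next. At the transition state of the hydrogen member, C4-C8 and C7-C1 are about equally far along, and C4-C8 and C7-C1 are about equally far along at the transition state of the methyl member. As for the place on the path, the transition state is early in both members. As for where the step ends, the calculation finds that the reaction energy in electronic energy between the separate, relaxed molecules of the two sides at ωB97M-V/def2-TZVP//B3LYP-D3(BJ)/def2-SVP in the gas phase for the methyl member, -98.3 kcal/mol, is lower than that for the hydrogen member, -96.6 kcal/mol.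

C7 stands two bonds from C4 as drawn. At that end, the bond to look at is C7-C1. C7-C1 at the transition state of the methyl member, 2.58 Å, is longer than that bond at the transition state of the hydrogen member, 2.51 Å. Which way does the barrier go with the C7-C1 distance in this pair?

In this pair the lower barrier in electronic energy above the separated molecules at ωB97M-V/def2-TZVP//B3LYP-D3(BJ)/def2-SVP in the gas phase goes with the longer C7-C1 distance at the transition state.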